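Question: in the step `COC(=O)[CH:1]=[N+:2]=[N-:4].CS[CH:8]=[CH2:5]>>COC(=O)[C@@H:1]1[N:2]=[N:4][CH2:5][C@@H:8]1SC`, which bonds have to be made, which change their order, and what sits at each reacting atom?

As drawn, from left to right, this step is a 1,3-dipolar cycloaddition of a diazo compound to an alkene.

Two bonds have to be made: C1-C8 and N4-C5. C1-N2 drops to a single bond, and C8-C5 drops to a single bond. Every atom of the two reactants is found in the product.

The diazo compound `COC(=O)[CH:1]=[N+:2]=[N-:4]` is methyl diazoacetate. Its C1 bears one hydrogen and the methyl ester group and is doubly bonded to N2. N2 is the middle atom of the diazo unit and carries the formal positive charge. N4 is the terminal atom, carries the formal negative charge and bears nothing else. The alkene `[CH2:5]=[CH:8]SC` is methyl vinyl sulfide. Its C5 is a methylene end with two hydrogens. Its C8 bears one hydrogen and the methylthio group, attached through sulfur.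

C1, N2 and N4 make a chain of three atoms, and C8 and C5 make a unit of two. The new bonds join the two ends of the chain to the two atoms of that unit: the carbon with the ester to the carbon with sulfur, the terminal nitrogen to the methylene end.

The product `COC(=O)[C@@H:1]1[N:2]=[N:4][CH2:5][C@@H:8]1SC` is a five-membered ring that holds a nitrogen-nitrogen double bond and carries no formal charges. C1 and C8, each with its hydrogen and its group, are drawn as stereocentres, and C5 is now a methylene group between C8 and N4.

Barriers from the separated molecules, in electronic energy, in the gas phase, on geometries optimised at B3LYP-D3(BJ)/def2-SVP.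

From B3LYP-D3(BJ)/def2-SVP to B3LYP-D3(BJ)/def2-TZVP this step's barrier goes from 14.2 kcal/mol to 18.4 kcal/mol: by +4.2 kcal/mol.

Its class, 633 steps computed alike, has a median of +2.9 kcal/mol for that change, with eight of ten from +2.1 kcal/mol to +4.3 kcal/mol: this step lies inside that span.

A next step of this class computed alike: its barrier at B3LYP-D3(BJ)/def2-SVP plus the class's median, give or take 1.4 kcal/mol, is what to expect at B3LYP-D3(BJ)/def2-TZVP: it held in eight of ten or more of these steps.

On this step itself 14.2 kcal/mol with the median added gives 17.1 kcal/mol, 1.3 kcal/mol from the 18.4 kcal/mol at B3LYP-D3(BJ)/def2-TZVP: within that allowance.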